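`CC[C@@H:7](CC(=O)OC)[C:4](=O)[CH:1]=[N+:2]=[N-:9]>>CC[C@@H:7](CC(=O)OC)[CH:1]=[C:4]=O.[N:2]#[N:9]`

`CC[C@H:7](C(C)C)[C:4](=O)[CH:1]=[N+:2]=[N-:9]>>CC[C@H:7](C(C)C)[CH:1]=[C:4]=O.[N:2]#[N:9]`

The pair shown is made of two reactions of a single class: each time, from left to right as drawn, a Wolff rearrangement.

The (methoxycarbonyl)methyl member and the isopropyl member share one reacting frame: the stereocentre C7, which carries an ethyl group, is bonded to the carbonyl carbon C4; C4 is bonded to the diazo carbon C1, C1 to N2, and N2 to N9. In each member the left-hand side is this single diazo ketone. The right-hand side holds two molecules: a ketene, with C1 bonded to C4 and C4 to the oxygen, and dinitrogen, made up of N2 and N9. The right-hand side has the C7-C1 bond, which is absent on the left-hand side. C7-C4 and C1-N2 are gone. C4-C1, a single bond on the left-hand side, rises to a double bond, and N2-N9 is drawn double on the left-hand side and triple on the right-hand side. The one group that is changed is the (methoxycarbonyl)methyl group of the one member, which is the isopropyl group in the other. On both sides it sits on C7, an atom whose bonds change. That places it next to C4 on the left-hand side and next to C1 on the right-hand side.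

Two reaction energies within 1.0 kcal/mol of each other are too close to call; otherwise the more negative one is named as the lower; the four reaction energies are electronic energies, computed for the gas phase; the four numbers rest on the structures optimised at B3LYP-D3(BJ)/def2-SVP; for both members the reaction energy is taken between the separate, relaxed molecules of the two sides, right-hand side less left-hand side.

The reaction energies at B3LYP-D3(BJ)/def2-SVP are -20.9 kcal/mol (the (methoxycarbonyl)methyl member) and -21.9 kcal/mol (the isopropyl member): too close to call, the difference being 1.0 kcal/mol.

Taken at B3LYP-D3(BJ)/def2-TZVP, the reaction energy is -26.8 kcal/mol in the (methoxycarbonyl)methyl member's case and -28.5 kcal/mol in the isopropyl member's: a difference of 1.7 kcal/mol, and the isopropyl member lies lower.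

The difference, the isopropyl member's reaction energy less the (methoxycarbonyl)methyl member's, is what a formal exchange would cost or give: the isopropyl member's reaction forwards together with the (methoxycarbonyl)methyl member's backwards.

The shifts from B3LYP-D3(BJ)/def2-SVP to B3LYP-D3(BJ)/def2-TZVP are -5.9 kcal/mol (the (methoxycarbonyl)methyl member) and -6.6 kcal/mol (the isopropyl member): the difference goes from -1.0 kcal/mol to -1.7 kcal/mol, a change of 0.7 kcal/mol.

Within the class (135 counted pairs from 108 reactions), the median sizes are 5.7 kcal/mol for the shift of a reaction energy and 0.4 kcal/mol for the change of a difference; in eight pairs out of ten the change stays at 0.8 kcal/mol or less; a lower member is named at B3LYP-D3(BJ)/def2-SVP in 63 pairs; at B3LYP-D3(BJ)/def2-TZVP that member stays lower in 53, gives way in none, and the call is too close in 10; the pairs counted for the class include this pair.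

If a further pair from the class is to be judged, take the difference at B3LYP-D3(BJ)/def2-TZVP to be its value at B3LYP-D3(BJ)/def2-SVP: within 0.8 kcal/mol of that value eight times out of ten; in 53 of the 63 ranked pairs the lower member stays the same; one reaction energy alone shifts by 5.7 kcal/mol in the median, at least double the 0.4 kcal/mol of a difference; the accuracy of either level is not what these counts test.

This pair: a change of 0.7 kcal/mol in the difference, within the 0.8 kcal/mol that covers eight pairs in ten; the call is too close at B3LYP-D3(BJ)/def2-SVP; at B3LYP-D3(BJ)/def2-TZVP the lower reaction energy belongs to the isopropyl member.

How often such an estimate holds was counted on some computed cases of the class; for further cases it may hold less often.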